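`[N-:3]=[N+:4]=[O:1].CC(C)(C)O[C:2]1=[CH:6]CCC1`

Notes on this one, starting from the drawing. C2 carries the tert-butoxy group through its oxygen and is one end of a double bond. C6 is the other end of that double bond and carries one hydrogen. The alkene sits in a five-membered carbon ring. The other molecule is a chain of three atoms, O1, N4 and N3, with a formal positive charge on N4 and a formal negative charge on N3. The whole step as drawn: `[N-:3]=[N+:4]=[O:1].CC(C)(C)O[C:2]1=[CH:6]CCC1>>CC(C)(C)O[C@@:2]12CCC[C@@H:6]1[N:3]=[N:4][O:1]2`.

As drawn, from left to right, this step is a 1,3-dipolar cycloaddition of nitrous oxide to an alkene.

Partner A is `[N-:3]=[N+:4]=[O:1]`, which bears O1, N3 and N4, and partner B is `CC(C)(C)O[C:2]1=[CH:6]CCC1`, which bears C2 and C6. Two bonds form, O1-C2 and N3-C6, and these close a new ring through O1, N4, N3, C6 and C2. C2-C6 drops to a single bond, and O1-N4 drops to a single bond. C2 keeps the tert-butoxy group in the product.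

The forecaster reasoned that the tert-butoxy group would polarise the alkene and make C6 the nucleophilic end. It reasoned that N3 would be the electrophilic end of partner A, so C6 should reach toward N3. The forecaster thought that O1 would be a poor nucleophile and that O1-C2 would close later. It concluded that N3-C6 would be further along than O1-C2 at the transition state. It guessed a length for each forming bond, and it pictured O1-C2 as the longer. The forecaster argued that partner A would be a sluggish dipole even with this alkene. It assumed that joining two molecules into one would carry an entropy penalty, and it guessed a figure for the barrier from these two points.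

On to the saddle point. Charges are IAO charges and bond orders are Wiberg bond orders in the IAO basis, at B3LYP-D3(BJ)/def2-SVP. The optimised geometry has 2.31 Å for O1-C2 and 1.99 Å for N3-C6 at the transition state. The forecast of 2.45 Å for O1-C2 proved 0.14 Å too long, which counts as a hit. As for N3-C6, the forecast of 2.02 Å for N3-C6 proved 0.03 Å too long, which counts as a hit. For scale, the closed ring has O1-C2 at 1.46 Å at the product end of the path and N3-C6 at 1.47 Å.

How far has each bond come? O1-C2 has made 23% of its change in bond order at the transition state, and N3-C6 has made 46% of its change in bond order. In terms of raw numbers, the bond order of O1-C2 at the transition state, 0.20, is smaller than that of N3-C6, 0.45. Inside the partners the calculation has O1-N4 with a bond order of 1.38 at the transition state and C2-C6 with a bond order of 1.36. Along the path O1-C2 lags behind N3-C6. The blind forecast that N3-C6 would be further along than O1-C2 at the transition state holds: at the transition state, O1-C2 is less advanced than N3-C6. Placing the saddle point on the path: the transition state is early, and on average the two forming bonds stand at 34% of their change in bond order at the transition state. The path has a single stage. The motion across the top carries a single imaginary frequency of 430i cm-1, and N3-C6 makes up 72% of the stretching of the two forming bonds in the imaginary mode.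

Which partner gives electrons? Partner B has given up 0.29 e of charge at the transition state. On the orbital side, the gap from the HOMO of partner B to the LUMO of partner A at B3LYP-D3(BJ)/def2-SVP, 5.1 eV, is smaller than the gap from the HOMO of partner A to the LUMO of partner B at B3LYP-D3(BJ)/def2-SVP, 10.5 eV.

Now the energetics. What follows is free energy (harmonic, 1 atm) at ωB97M-V/def2-TZVP on geometries from B3LYP-D3(BJ)/def2-SVP in the gas phase, with each barrier counted from the separated molecules, wherever nothing else is named. The climb comes out as a barrier that comes to 37.7 kcal/mol in free energy (harmonic, 1 atm) above the separated molecules at ωB97M-V/def2-TZVP//B3LYP-D3(BJ)/def2-SVP in the gas phase. The blind forecast of 31.0 kcal/mol for the barrier in free energy (harmonic, 1 atm) above the separated molecules at ωB97M-V/def2-TZVP//B3LYP-D3(BJ)/def2-SVP in the gas phase proved 6.7 kcal/mol too low. Where does the step end? The calculation puts it at a -3.5 kcal/mol reaction energy in free energy (harmonic, 1 atm) between the separate, relaxed molecules of the two sides at ωB97M-V/def2-TZVP//B3LYP-D3(BJ)/def2-SVP in the gas phase.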